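The reactant end of the path holds the two partners with every bond still as drawn on the left of this scheme: `COC(=O)[C:3]#[N+:8][N-:7]C.N#CC[N:5]=[CH2:4]>>COC(=O)[C:3]1=[N:8][N:7](C)[CH2:4][N:5]1CC#N`. The step drawn here, read from left to right, is a 1,3-dipolar cycloaddition of a nitrile imine to an imine.

Take the nitrile imine `C[N-:7][N+:8]#[C:3]C(=O)OC` atom by atom. Its reacting atoms run in a chain: C3, N8, N7. C3 is joined to N8 by a triple bond and carries no hydrogen; its one other neighbour is the carbonyl carbon of a methyl ester group. N8 bears the formal positive charge and has no substituent of its own. N7 bears the formal negative charge and carries a methyl group.

The imine `[CH2:4]=[N:5]CC#N` brings the other two reacting atoms, joined by a double bond. C4 is a methylene end, with two hydrogens and no other group. N5 carries a cyanomethyl group, whose cyano group stands one carbon away from N5 and is absent from the bond changes of the step as drawn.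

Two bonds form, both between the partners. C3-N5 is a new bond, joining the carbon that bears the ester group to the imine nitrogen. N7-C4 is a new bond, joining the nitrogen that bears the methyl group to the methylene end. In the same step, C3-N8 drops to a double bond and N5-C4 drops to a single bond. N7-N8 is drawn as a single bond on both sides of the arrow. The formal charges on N7 and N8 are gone from the drawn product.

That product, `COC(=O)[C:3]1=[N:8][N:7](C)[CH2:4][N:5]1CC#N`, is a five-membered ring, which runs C3, N8, N7, C4, N5 and back to C3. C3 still bears the ester group and now has its double bond to N8 inside the ring. N7 still bears its methyl group, N5 its cyanomethyl group, and C4 stands between these two nitrogens.

Between the two ends of the path lies the saddle point, where the reacting atoms form a ring of five atoms.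

Counted from the complex of the two partners, the energies are electronic, at B3LYP-D3(BJ)/def2-SVP in the gas phase; how far a bond has come is measured by the share made of its change in Wiberg bond order from end to end of the path. The step has a barrier of 6.7 kcal/mol and a reaction energy of -54.1 kcal/mol. The saddle point in numbers: C3-N5 2.21 Å (bond order 0.23) and N7-C4 2.44 Å (bond order 0.18). 19%: so far, on the mean, the two forming bonds have come at the saddle point; over 39 steps of the class, computed alike, the median is 21%, and the middle eight tenths run from 19% to 24%: this step lies at the lower edge of that span, within a point of its end. Up to a reaction energy of -52.4 kcal/mol, their median, these steps make up the more downhill half, with saddle points at a median of 20%; the other half at 22%: 2 points apart, the more downhill half the less far along, but step by step the tie is weak (a correlation of +0.39 between reaction energy and progress; under +0.50): in this class the two halves do not part clearly; this step is of the more downhill half. Over 154 classes computed alike the classes' saddle points lie at a median of 26% in the most downhill third of the classes, by their median reaction energies (-108.0 kcal/mol to -35.0 kcal/mol), of 39% in the middle third and of 51% in the third at the uphill end (-10.0 kcal/mol to +38.3 kcal/mol); this step's class, at -52.4 kcal/mol, stands in the first third; for related steps textbooks know this direction, the more downhill the earlier the saddle point, as the Hammond postulate. In this step's class the bonds have come within 3 points of the class's median in eight of ten or more of the steps: so much to allow for on a next step of the class.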